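`CCC[C@@H:5]1[CH2:1][CH2:6][C:9]1=O`

A propyl group sits on C5 of the cyclobutanone, and C5, a stereocentre as drawn, is bonded directly to the carbonyl carbon C9; the other two ring atoms, C1 and C6, are methylene carbons. The reaction as drawn is `CCC[C@@H:5]1[CH2:1][CH2:6][C:9]1=O>>CCC[CH:5]=[CH2:1].O=[C:9]=[CH2:6]`. As drawn, from left to right, this step is a [2+2] cycloreversion of a cyclobutanone to a ketene and an alkene. Around the four-membered ring of the reactant the atoms run C5, C1, C6, C9. Two ring bonds break, C6-C1 and C5-C9, and these two share no atom. C1-C5 rises to a double bond in the alkene `[CH2:1]=[CH:5]CCC`, where C5 bears the propyl group and one hydrogen and C1 bears two hydrogens. C6-C9 rises to a double bond in the ketene `[CH2:6]=[C:9]=O`, where C9 bears the oxygen and C6 bears two hydrogens. Electronic energies in the gas phase, barriers from the reactant at its lowest located minimum; both levels on geometries from B3LYP-D3(BJ)/def2-SVP. At B3LYP-D3(BJ)/def2-SVP this step's barrier is 53.4 kcal/mol, at B3LYP-D3(BJ)/def2-TZVP 49.0 kcal/mol: a move by -4.4 kcal/mol. Its class, 44 steps computed alike, has a median of -3.5 kcal/mol for that change, with eight of ten from -4.3 kcal/mol to -3.1 kcal/mol: this step lies under the lower end of that span. For a next step computed alike expect the barrier at B3LYP-D3(BJ)/def2-TZVP within 0.8 kcal/mol of its barrier at B3LYP-D3(BJ)/def2-SVP plus the class's median: it held in eight of ten or more of these steps. If nothing is added, this step's barrier at B3LYP-D3(BJ)/def2-SVP is 4.4 kcal/mol off the one at B3LYP-D3(BJ)/def2-TZVP; with the median added the sum reads 49.9 kcal/mol and misses by 0.9 kcal/mol: outside the allowance. This step is one of the 44 steps counted.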